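In `[H]/N=[C:8](/N)[CH:5](N)/[C:3](C)=[CH:6]\[CH3:4]>>C/[C:3]([CH:6]=[CH2:4])=[CH:5]/N.[H]/N=[CH:8]/N` the bonds to be made and broken are three: C8-H4 forms, while C4-H4 and C5-C8 break. A class means here the same pattern of bonds that form, break or change their order, between the same elements; its members are steps of two public data sets, computed anew.

What is the reactant? It is one open-chain molecule with an amidine at one end. C8 is the amidine carbon: it bears an amino group and a double bond to a nitrogen that carries one hydrogen, and its third neighbour is C5. C5 bears one hydrogen and a second amino group, and it links C8 to C3. C3 bears a methyl group and a double bond to C6. C6 bears one hydrogen and is joined to C4, and C4 is the terminal methyl group of the chain, with H4 among its three hydrogens. The drawn structures carry no formal charge.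

Where does the hydrogen go? H4 leaves C4 and arrives on C8, a carbon that holds no hydrogen in the reactant. In the same step C8 gives up its link to C5, and the chain is cut in two.

What becomes of the carbons in between? C5-C3 rises to a double bond, C3-C6 drops to a single bond, and C4-C6 rises to a double bond. At the saddle point the reacting atoms H4, C4, C6, C3, C5 and C8 form a ring of six atoms.

What leaves the step? Two molecules do. One is a diene, in which C5 keeps its amino group and its hydrogen and C4 is now a methylene end. The other is formamidine, in which C8 bears the former H4 beside its two nitrogens.

Both barriers are electronic energies in the gas phase, counted from the minimum at the reactant end of the path, on geometries from B3LYP-D3(BJ)/def2-SVP.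

This step's barrier is 63.7 kcal/mol at B3LYP/def2-SVP and 62.5 kcal/mol at B3LYP-D3(BJ)/def2-SVP: it moves by -1.2 kcal/mol. In its class, 30 steps computed alike, the same change comes to -1.1 kcal/mol in the median and to between -1.5 kcal/mol and -0.6 kcal/mol in eight of ten: this step lies inside that span. Add the class's median to a barrier at B3LYP/def2-SVP: in eight of ten or more of these steps the sum lay within 0.5 kcal/mol of the barrier at B3LYP-D3(BJ)/def2-SVP; on a next step of the class allow for as much. For this step too the sum came within the allowance: 62.6 kcal/mol, 0.1 kcal/mol from its barrier at B3LYP-D3(BJ)/def2-SVP; taken as it is, the barrier at B3LYP/def2-SVP misses that at B3LYP-D3(BJ)/def2-SVP by 1.2 kcal/mol; this step is itself among the 30 steps counted.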